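Start with the groups at the reacting atoms, in the reaction as drawn: `C[C:6]#[N+:4][CH-:1]/[C:7](C)=[N:2]/c1cccc(Cl)c1>>C[c:6]1[n:4][cH:1][c:7](C)[n:2]1-c1cccc(Cl)c1`. The step drawn here, read from left to right, is a ring closure of a C-imidoyl nitrile ylide to an imidazole. What sits on C6? A methyl group, and C6 is triply bonded to N4, which carries a formal positive charge. Next to N4 stands C1, a carbon with one hydrogen and a formal negative charge. C1 is bonded to C7, which bears the second methyl group and a double bond to N2. And N2? It carries a phenyl ring with a chlorine at the meta position. Which bond must form? C6-N2 is the new bond, and you get a five-membered ring of C6, N4, C1, C7 and N2. The product carries no formal charges, and N2 is bonded to C6, C7 and the phenyl ring. What becomes of the other bonds you can read from the drawing? C6-N4, drawn triple in the ylide, is drawn double in the product. C7-N2 drops to a single bond, and C1-C7 rises to a double bond. Nothing was optimised in a solvent model: the gas-phase geometries are kept, and the energy in such a model is computed on them as they are; the level is B3LYP-D3(BJ)/def2-SVP throughout, and the kind of energy is electronic; a barrier is counted from the reactant at its lowest located minimum. From the gas phase to a conductor-like polarizable continuum model of acetonitrile this step's barrier goes from 1.3 kcal/mol to 2.5 kcal/mol, a shift of +1.2 kcal/mol with the change of medium. Taking the 64 counted steps of the class together, the barrier shifts by a median of +0.9 kcal/mol, in eight of ten steps by +0.4 kcal/mol to +1.3 kcal/mol; this step, itself counted, lies within that span. For a further step that belongs to this class, to get the barrier in the conductor-like model of acetonitrile, add 0.9 kcal/mol to the one in the gas phase, the margin being 0.5 kcal/mol, the farthest that the span runs from its median; the margin is as wide as the shift scatters in the class and says nothing of a model's accuracy; more than half of the median shift is margin here (0.5 kcal/mol of 0.9 kcal/mol): the direction carries to a further step, the size much less so. With this step's own numbers the rule reads 1.3 kcal/mol plus 0.9 kcal/mol, or 2.2 kcal/mol; the calculation in the conductor-like model of acetonitrile gives 2.5 kcal/mol, a distance of 0.3 kcal/mol, inside the margin; with nothing added the gap would be 1.2 kcal/mol.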